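Let us put the two partners on the board and read off what sits on the reacting atoms. On one side stands `[CH2:7]=[CH:5]c1ccsc1`: C5 carries the thiophene ring, and C7 is the methylene end of the vinyl group. On the other side stands `CC(C)[C:8](=[O:4])[O:9][OH:3]`: C8 carries the isopropyl group, O4 is its carbonyl oxygen, and O9 links C8 to O3, which holds H3. The step as drawn runs `c1cc([CH:5]=[CH2:7])cs1.CC(C)[C:8](=[O:4])[O:9][OH:3]>>c1cc([C@H:5]2[CH2:7][O:3]2)cs1.CC(C)[C:8]([OH:4])=[O:9]`.

As drawn, from left to right, this step is an epoxidation of an alkene by a peracid (the Prilezhaev reaction).

Reading across the arrow, C7-O3, C5-O3 and H3-O4 form, while O3-H3 and O3-O9 break. So O3 leaves O9 and H3 and binds both C5 and C7, and H3 ends up on O4.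

Here is what a forecaster expected from the structures alone. The forecaster reasoned that the thiophene ring should make the vinyl group a better nucleophile toward the electrophilic oxygen O3. The branched group on C8 should matter little. The forecaster concluded that the barrier would lie somewhat below that of an unactivated alkene. The forecaster judged O3-O9 to be the weak bond whose breaking would drive the step, and it reasoned that O3-O9 would change before C7-O3. The forecaster expected a central transition state. The path should run in one stage through a single transition state.

Now we walk the path from the reactant end, and we fix our terms as we set out: barriers are counted from the complex of the two partners; unless something else is named they are given in electronic energy, in the gas phase, at B3LYP-D3(BJ)/def2-SVP. The bond orders are of Wiberg's kind, in the IAO basis.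

Where on the way does the transition state lie? The transition state comes at 30% of the stretch of the path in which the bonds change. We keep our eyes on O3 and its neighbours C7, C5, H3 and O9. 30% into the stretch of the path in which the bonds change, the electronic energy at B3LYP-D3(BJ)/def2-SVP in the gas phase stands at 21.1 kcal/mol above the complex of the two partners; C7-O3 is 1.92 Å long (bond order 0.40), C5-O3 is 2.36 Å long (0.17), H3-O4 is 1.68 Å long (0.13), O3-H3 is 1.00 Å long (0.73), O3-O9 is 1.83 Å long (0.51). The blind forecast that the transition state would be central does not hold: the several forming and breaking bonds have made 25% of their change in bond order at the transition state, on average: by that measure (under 40% early, over 60% late) it is early; where it lies on the way, in per cent of the stretch, is another measure.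

For the height of this saddle point we have two energies. The calculation offers a barrier of 31.2 kcal/mol in electronic energy above the complex of the two partners at ωB97M-V/def2-TZVP//B3LYP-D3(BJ)/def2-SVP in the gas phase. On the path itself it gives a barrier of 21.1 kcal/mol in electronic energy above the complex of the two partners at B3LYP-D3(BJ)/def2-SVP in the gas phase. The blind forecast of 14.0 kcal/mol for the barrier in electronic energy above the complex of the two partners at B3LYP-D3(BJ)/def2-SVP in the gas phase was 7.1 kcal/mol too low.

Do the bonds change together or one after the other? Along the path C5-O3 lags behind C7-O3, and along the path O3-O9 changes before O3-H3. Turning to the sequence of the oxygen-oxygen bond and the new bond to C7, the blind forecast that O3-O9 would change before C7-O3 along the path has the numbers leaning its way: the bond orders at the transition state put O3-O9 slightly ahead, though not by enough on every measure for a firm call. As for the shape of the whole path, the forecast that the path would run in one stage holds: along the path the bonds change in one stage.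

Then we turn to H3, bonded to O3 on the left of the arrow and to O4 on the right. 74% into the stretch of the path in which the bonds change, the electronic energy at B3LYP-D3(BJ)/def2-SVP in the gas phase stands at 3.4 kcal/mol above the complex of the two partners; C7-O3 is 1.43 Å long (bond order 0.91), C5-O3 is 2.02 Å long (0.40), H3-O4 is 1.48 Å long (0.28), O3-H3 is 1.09 Å long (0.58), O3-O9 is 2.27 Å long (0.10). The point at 74% of that stretch is not the path's end: its energy stands 55.3 kcal/mol above the minimum at the product end of the path. The calculation finds a -51.9 kcal/mol reaction energy in electronic energy between the minima at the two ends of the path at B3LYP-D3(BJ)/def2-SVP in the gas phase.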